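The step `COC(=O)[C:3](C#N)=[N+:6]=[N-:1].CC(=O)[C:8](C)=[CH2:2]>>COC(=O)[C@:3]1(C#N)[N:6]=[N:1][CH2:2][C@:8]1(C)C(C)=O` calls for two new bonds, C3-C8 and N1-C2, and none is drawn as breaking. C3 carries the ester group and the cyano group and is bonded to N6, which is bonded to the terminal N1. C8 carries a methyl group and an acetyl group and is doubly bonded to the methylene end C2. On the way to the product, C3-N6 drops to a single bond and C8-C2 drops to a single bond. At the transition state the reacting atoms form a ring of five atoms: C3, N6, N1, C2 and C8. As drawn, from left to right, this step is a 1,3-dipolar cycloaddition of a diazo compound to an alkene.

Several questions stay open. How high is the barrier at this saddle point? From which starting point is that height counted, and what becomes of the number when the same structures are taken to another level of theory? And where does the step lead?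

Here the level is ωB97M-V/def2-TZVP//B3LYP-D3(BJ)/def2-SVP in the gas phase, energies are told in electronic energy and a barrier is measured from the separated molecules, save where something else is named. For the saddle point of this step, the calculation gives a barrier of 19.5 kcal/mol at ωB97M-V/def2-TZVP//B3LYP-D3(BJ)/def2-SVP in the gas phase, in electronic energy, above the separated molecules. The two partners also form a complex, a minimum of its own at the reactant end of the path. Two numbers then belong to one saddle point. Beside the first stands a barrier of 26.1 kcal/mol at ωB97M-V/def2-TZVP//B3LYP-D3(BJ)/def2-SVP in the gas phase, in electronic energy, above the complex of the two partners. How far apart do the two zeros lie at the level of the geometry itself? Counted from the complex of the two partners the barrier in electronic energy at B3LYP-D3(BJ)/def2-SVP in the gas phase is 10.1 kcal/mol higher than counted from the separated molecules. The depth of the complex is no sharp number here: in a double-zeta basis close partners borrow each other's basis functions, and that lowers both the complex and the transition state by a few kcal/mol against the separated molecules.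

The next question concerns the level of theory, with the geometries held fixed. What does each level give for the count from the separated molecules? Level after level on the same structures (the saddle point and the minima on both sides, from B3LYP-D3(BJ)/def2-SVP), the barrier in electronic energy above the separated molecules in the gas phase reads 12.2 kcal/mol at B3LYP-D3(BJ)/def2-SVP, 10.7 kcal/mol at B3LYP-D3(BJ)/6-31G(d), 17.5 kcal/mol at B3LYP-D3(BJ)/def2-TZVP, 15.4 kcal/mol at M06-2X/6-31G(d) and 19.5 kcal/mol at ωB97M-V/def2-TZVP. Keeping the functional and taking another basis set brings the first comparison: set against B3LYP-D3(BJ)/def2-SVP, B3LYP-D3(BJ)/6-31G(d)//B3LYP-D3(BJ)/def2-SVP lowers the barrier, counted from the separated molecules, by 1.5 kcal/mol; both barriers are in electronic energy in the gas phase. A third basis set with that functional brings the next: set against B3LYP-D3(BJ)/def2-SVP, B3LYP-D3(BJ)/def2-TZVP//B3LYP-D3(BJ)/def2-SVP raises the barrier, counted from the separated molecules, by 5.3 kcal/mol; both barriers are in electronic energy in the gas phase. Another functional with another basis set brings the last: set against B3LYP-D3(BJ)/def2-SVP, M06-2X/6-31G(d)//B3LYP-D3(BJ)/def2-SVP raises the barrier, counted from the separated molecules, by 3.2 kcal/mol; both barriers are in electronic energy in the gas phase.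

Where does the step lead? At the other end of the path stands the product, with its five-membered ring of C3, N6, N1, C2 and C8. The step has a reaction energy of -9.2 kcal/mol at B3LYP-D3(BJ)/def2-SVP in the gas phase, in electronic energy, between the minima at the two ends of the path. The same path carries a reaction energy of -18.7 kcal/mol at ωB97M-V/def2-TZVP//B3LYP-D3(BJ)/def2-SVP in the gas phase, in electronic energy, between the minima at the two ends of the path.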